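In `COC(=O)[N:9]=[N+:4]=[N-:3].FC(F)[C:6]#[CH:7]>>COC(=O)[n:9]1[n:4][n:3][cH:7][c:6]1C(F)F`, the bonds to be made are N9-C6 and N3-C7. As drawn, from left to right, this step is a 1,3-dipolar cycloaddition of an azide to an alkyne. The azide on the left is a chain of three nitrogen atoms, N9, N4 and N3, with a formal positive charge on the central atom N4 and a formal negative charge on the terminal atom N3. Its other end, N9, is bonded to the carbonyl carbon of a methoxycarbonyl group. The partner is a terminal alkyne: C7 bears a hydrogen atom, C6 bears a difluoromethyl group, and C6-C7 is drawn as a triple bond. No bond is gone on the product side: the two molecules add to one another, and no atom leaves either of them. The product is a neutral triazole, a ring of five atoms, three of them nitrogen and two of them carbon. N9-C6 is a new bond between the acylated end of the azide and the alkyne carbon that bears the difluoromethyl group. N3-C7 is a new bond between the terminal nitrogen and the alkyne carbon that bears hydrogen. C6-C7 is now a bond of the ring. In that ring, N9 carries the methoxycarbonyl group, C6 the difluoromethyl group and C7 the hydrogen atom, and the two substituted atoms N9 and C6 are neighbours. Both levels are run on one set of geometries, from B3LYP-D3(BJ)/def2-SVP; by reaction energy is meant the difference between the separate, relaxed molecules of the two sides; all energies are electronic energies in the gas phase. The reaction energy of this step is -64.5 kcal/mol at B3LYP/def2-SVP, -70.2 kcal/mol at B3LYP-D3(BJ)/def2-SVP: a shift of -5.7 kcal/mol. For this class (427 counted steps), the shift has its median at -6.7 kcal/mol; -8.2 kcal/mol to -5.3 kcal/mol holds eight of ten; this step, one of those counted, lies inside that span. Given a further step of the class, the class's rule gives that step's reaction energy at B3LYP-D3(BJ)/def2-SVP as the one at B3LYP/def2-SVP less 6.7 kcal/mol, with a margin of 1.5 kcal/mol, as far as that span reaches from the median; what the margin covers is the shift's spread among the counted steps, not the error of either level. This step by the rule: -64.5 kcal/mol less 6.7 kcal/mol comes to -71.2 kcal/mol; at B3LYP-D3(BJ)/def2-SVP the calculation gives -70.2 kcal/mol, a gap of 1.0 kcal/mol, inside the margin.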